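Question: which bonds change between the labelled atoms of this step, and what barrier does it carry?

In `COC(=O)[N-:7]/[N+:2](C)=[N:1]/C.C[Se][CH:3]=[CH2:5]>>COC(=O)[N:7]1[N:2](C)[N:1](C)[CH2:5][C@H:3]1[Se]C` the bonds to be made are N1-C5 and N7-C3. The step drawn here, read from left to right, is a 1,3-dipolar cycloaddition of an azimine to an alkene. No bond is broken outright: N1-N2 drops to a single bond, and C5-C3 drops to a single bond.

The azimine is an open chain of three nitrogens, N7, N2 and N1. N7 bears the methoxycarbonyl group and the formal negative charge; N2 bears a methyl group and the formal positive charge; N1 bears a methyl group and is joined to N2 by the double bond. The alkene is methyl vinyl selenide: C3 bears the methylseleno group and one hydrogen, and C5 is its methylene end. N1 bonds to the methylene end, C5, and N7 bonds to the selenium-bearing carbon, C3.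

The new ring has five members, three nitrogens in a row and two carbons, and carries no formal charge; C3 is now a stereocentre and C5 a ring methylene. The saddle point of this step is the endo one, with methylseleno as the reference group, and there the five reacting atoms form a ring.

Both barriers count from the separated molecules, at B3LYP-D3(BJ)/def2-SVP, with geometries and harmonic frequencies of that level, as ideal gases at 298.15 K and 1 atm each; in this class two molecules meet at the saddle point. The Gibbs free energy of activation is the electronic barrier plus the changes in zero-point energy and thermal enthalpy, plus the entropy term, which is minus the temperature times the change in entropy. In free energy the barrier of this step reads 17.5 kcal/mol, in electronic energy 2.4 kcal/mol: they differ by the correction, +15.1 kcal/mol. At the saddle point the two partners travel and tumble as one body; the free motion that is lost shows in the entropy term, +14.3 kcal/mol by itself. Among 198 steps of this class the correction runs from +14.1 kcal/mol to +16.4 kcal/mol in four cases of five, with +15.4 kcal/mol as its median; the step told here lies inside that range. Adding 15.4 kcal/mol to the electronic barrier of each of these steps gave the one in free energy to within 1.3 kcal/mol in at least four cases in five: the margin to keep. Here: 2.4 kcal/mol plus 15.4 kcal/mol makes 17.8 kcal/mol, against 17.5 kcal/mol computed: 0.3 kcal/mol apart, inside the margin.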